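The forecaster's first thought was of the two ends that would have to meet. Here is what it was looking at, and you have the same drawing in front of you: `COC(=O)[N-:8][N+:5](C)=[CH2:7].CCOC(=O)[C:3]#[CH:9]>>CCOC(=O)[C:3]1=[CH:9][N:8](C(=O)OC)[N:5](C)[CH2:7]1`. The step drawn here, read from left to right, is a 1,3-dipolar cycloaddition of an azomethine imine to an alkyne. Partner A is `[CH2:7]=[N+:5](C)[N-:8]C(=O)OC`, which bears N5, C7 and N8, and partner B is `[CH:9]#[C:3]C(=O)OCC`, which bears C3 and C9.

What can you read straight off the drawing? N5 carries a formal positive charge, a methyl group and the methylene carbon C7. N8 carries the formal negative charge and a carbamate group. In partner B the ethyl ester group sits on C3, and C9 is the terminal carbon of the alkyne, with its hydrogen. Which bonds change? C7-C3 forms and N8-C9 forms. The product as drawn is a five-membered ring. In that product C7-N5 has dropped to a single bond, and the triple bond C3-C9 has become a double bond.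

Now put yourself where the forecaster stood, with the structures and nothing else. What would it make of the two ends? The forecaster reasoned that N8 would be the nucleophilic end of the dipole. It reasoned that C9 would be the electrophilic end of the alkyne. The forecaster concluded that N8-C9 should be clearly the shorter of the two forming bonds. C7-C3 should stay stretched, since the methylene carbon would have to reach a less electrophilic carbon bearing the ester. Even so, that contact was expected to stay within bonding range.

And how high would the barrier be? The forecaster reasoned that the carbamate on N8 would pull charge from the dipole and raise the barrier. It expected the ester on the alkyne to lower it again. The forecaster inferred from those two effects a figure for the climb above the encounter complex.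

What about the look of the saddle point? The forecaster pictured an alkyne still short of full bending. It concluded that the transition state would be central.

Now open the calculation and take these questions in turn. Begin with the geometry. Take C7-C3: the optimised structure has C7-C3 measuring 2.45 Å at the transition state, against C7-C3 measuring 1.51 Å at the product end of the path. The blind forecast of 2.45 Å for C7-C3 at the transition state is exactly the calculated value and counts as a hit.

Turn to the other new bond. In the computed saddle point you find N8-C9 measuring 2.09 Å, against N8-C9 measuring 1.38 Å at the product end of the path. The blind forecast of 2.15 Å for N8-C9 at the transition state is 0.06 Å longer than the calculated value and counts as a hit.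

How high is the climb, then? Settle the convention for the energies: unless the sentence names something else, read every energy as free energy (harmonic, 1 atm) at ωB97M-V/def2-TZVP on geometries from B3LYP-D3(BJ)/def2-SVP in the gas phase and every barrier as measured from the complex of the two partners. The barrier in free energy (harmonic, 1 atm) above the complex of the two partners in the gas phase, always with the saddle point and the minima on both sides as optimised at B3LYP-D3(BJ)/def2-SVP, comes to 8.5 kcal/mol at B3LYP-D3(BJ)/def2-SVP, 11.4 kcal/mol at M06-2X/6-311+G(d,p), 11.5 kcal/mol at ωB97X-D/6-311+G(d,p), 10.0 kcal/mol at ωB97X-D/def2-SVP and 11.3 kcal/mol at ωB97M-V/def2-TZVP. The blind forecast of 18.0 kcal/mol for the barrier in free energy (harmonic, 1 atm) above the complex of the two partners at ωB97M-V/def2-TZVP//B3LYP-D3(BJ)/def2-SVP in the gas phase lies 6.7 kcal/mol over the calculated value. The step as a whole comes to a -61.0 kcal/mol reaction energy at ωB97M-V/def2-TZVP//B3LYP-D3(BJ)/def2-SVP in the gas phase, in free energy (harmonic, 1 atm), between the minima at the two ends of the path.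

What does it take to bend each partner into shape? The electronic distortion energy of partner A at B3LYP-D3(BJ)/def2-SVP in the gas phase, 6.1 kcal/mol, and that of partner B, 5.9 kcal/mol, are about the same. And once they are bent? At the saddle point the partners feel an electronic interaction energy of -16.6 kcal/mol between the two distorted partners at the transition state at B3LYP-D3(BJ)/def2-SVP in the gas phase.

Which frontier pairing lies closer? Partner A has the HOMO of partner A at -6.0 eV at B3LYP-D3(BJ)/def2-SVP and the LUMO of partner A at -1.6 eV at B3LYP-D3(BJ)/def2-SVP. Partner B has the HOMO of partner B at -7.8 eV at B3LYP-D3(BJ)/def2-SVP and the LUMO of partner B at -1.4 eV at B3LYP-D3(BJ)/def2-SVP. The gap from the HOMO of partner B to the LUMO of partner A at B3LYP-D3(BJ)/def2-SVP, 6.2 eV, is larger than the gap from the HOMO of partner A to the LUMO of partner B at B3LYP-D3(BJ)/def2-SVP, 4.7 eV.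

Now to charges and bond orders. Charges are IAO charges and bond orders are Wiberg bond orders in the IAO basis, at B3LYP-D3(BJ)/def2-SVP. Along the path the calculation has a charge of -0.39 e on N8 at the reactant end of the path and then a charge of -0.28 e on N8 at the transition state. The alkyne carbon bearing the ester shows a charge of -0.10 e on C3 at the reactant end of the path and then a charge of -0.15 e on C3 at the transition state.

How far have the bonds come at the saddle point? The computed structure has C7-C3 with a bond order of 0.20 and N8-C9 with a bond order of 0.33. Beside them you see C7-N5 with a bond order of 1.50 and C3-C9 with a bond order of 2.48. C7-C3 has covered 19% of the way to its product bond order, and N8-C9 has covered 28% of the way to its product bond order. The two forming bonds have made 24% of their change in bond order on average. Along the path the bonds change in one stage. The blind forecast that the transition state would be central does not hold: the transition state is early.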